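The reaction as drawn, `C[S:9][O:7][C@H:5](c1cccnc1)[C:8]#[CH:3]>>C[S@:9]([CH:3]=[C:8]=[CH:5]c1cccnc1)=[O:7]`, places a hydrogen and a pyridine ring on C5 and a methyl group on S9. The step drawn here, read from left to right, is a [2,3]-sigmatropic rearrangement of a propargylic sulfenate to an allenyl sulfoxide. In the reactant `[CH:3]#[C:8][C@H:5]([O:7][S:9]C)c1cccnc1`, C5 is a tetrahedral carbon and the drawn stereocentre: besides hydrogen and the pyridine ring it bears O7 and the alkyne carbon C8. The pyridine ring is joined to C5 through a ring carbon with one further carbon between it and the ring nitrogen, and the ring carries no other substituent. C8 is bonded only to C5 and to its triple-bond partner C3, and C3 is the terminal alkyne carbon with one hydrogen. S9 is bound only to O7 and the methyl carbon. O7 links S9 to C5, so the chain of reacting atoms runs S9, O7, C5, C8, C3, with S9 and C3 as its two ends. C3-S9 forms, joining these two ends, and C5-O7 breaks. At the saddle point the reacting atoms form a ring of five atoms. C8-C5 rises to a double bond, O7-S9 rises to a double bond, and C3-C8 goes from a triple to a double bond. In the product `C[S@@:9](=[O:7])[CH:3]=[C:8]=[CH:5]c1cccnc1`, S9 bears the methyl group, doubly bound O7 and C3, and is now the drawn stereocentre; C3, C8 and C5 form an allene, with hydrogen on C3 and hydrogen and the pyridine ring on C5. Geometries from B3LYP-D3(BJ)/def2-SVP; on them electronic energies in the gas phase, barriers from the reactant at its lowest located minimum. This step's barrier reads 17.9 kcal/mol at B3LYP-D3(BJ)/def2-SVP and 12.6 kcal/mol at B3LYP-D3(BJ)/def2-TZVP, a move by -5.3 kcal/mol. In its class, 65 steps computed alike, the same change comes to -5.2 kcal/mol in the median and to between -6.0 kcal/mol and -4.3 kcal/mol in eight of ten: this step lies inside that span. A next step of this class computed alike: its barrier at B3LYP-D3(BJ)/def2-SVP plus the class's median, give or take 0.9 kcal/mol, is what to expect at B3LYP-D3(BJ)/def2-TZVP: it held in eight of ten or more of these steps. This step's own sum, 12.7 kcal/mol, misses its barrier at B3LYP-D3(BJ)/def2-TZVP by 0.1 kcal/mol: within the allowance; with nothing added the two barriers lie 5.3 kcal/mol apart; this step is one of the 65 steps counted.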